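Start with what is drawn. The reactant `Oc1ccc(/[CH:3]=[CH:5]/[O:1][CH2:8][CH:6]=[CH2:9])cc1` is an allyl vinyl ether. C3 is one end of the vinyl part and carries a phenyl ring with a hydroxyl group opposite the point of attachment. C5 is bonded to C3 and to the ether oxygen O1. On the other side of O1 comes the allyl part: the methylene C8, then C6, then the terminal methylene C9. Apart from the aryl group on C3, these six atoms carry only hydrogens, and nothing ties the two ends of the chain to each other.

Both routes change the same bonds. C3-C9 forms and O1-C8 breaks. C5 and O1 end up as an aldehyde group, the C3-C5 double bond becomes a single bond, and the alkene of the allyl part moves over to C8 and C6. C3 becomes a stereocentre. The whole change on one route reads `Oc1ccc(/[CH:3]=[CH:5]/[O:1][CH2:8][CH:6]=[CH2:9])cc1>>Oc1ccc([C@@H:3]([CH2:9][CH:6]=[CH2:8])[CH:5]=[O:1])cc1`. The fork lies in the shape of the ring of six reacting atoms at the transition state. As drawn, the boat route ends at `[CH2:8]=[CH:6][CH2:9][C@@H:3]([CH:5]=[O:1])c1ccc(O)cc1`, the chair route at `[CH2:8]=[CH:6][CH2:9][C@H:3]([CH:5]=[O:1])c1ccc(O)cc1`. These are mirror images, and since the reactant is achiral, each route gives both equally.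

From the structures alone, the forecaster reasoned that a chair would keep the two partial bonds staggered. It reasoned that a boat would force the two halves of the array to eclipse. The forecaster thought that the aryl group on C3 could take a comfortable position in the chair, and that in the boat it would have to accept a poor one. It saw no tether or second substituent that might help a boat. The forecaster expected that the chair would have the lower barrier by a clear gap.

A word on the energies: unless something else is named, an energy here is an electronic energy at ωB97M-V/def2-TZVP on geometries from B3LYP-D3(BJ)/def2-SVP in the gas phase, and a barrier is counted from the reactant at its lowest located minimum. As to the order of the two barriers, the blind forecast that the chair path would have the lower barrier holds: the barrier in electronic energy above the reactant at its lowest located minimum at ωB97M-V/def2-TZVP//B3LYP-D3(BJ)/def2-SVP in the gas phase on the boat path, 35.5 kcal/mol, is higher than that on the chair path, 31.1 kcal/mol. On the size of the separation, the blind forecast of 3.5 kcal/mol for the gap by which the chair path would lie below the other, both barriers taken in electronic energy above the reactant at its lowest located minimum at ωB97M-V/def2-TZVP//B3LYP-D3(BJ)/def2-SVP in the gas phase, came out 0.9 kcal/mol too small, which counts as a hit.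

Now each route to its saddle point. The optimised boat structure has C3-C9 at 2.48 Å and O1-C8 at 2.02 Å at the boat transition state. The chair structure has C3-C9 at 2.40 Å and O1-C8 at 1.96 Å at the chair transition state. From the common reactant, the barrier in electronic energy above the reactant at its lowest located minimum at ωB97M-V/def2-TZVP//B3LYP-D3(BJ)/def2-SVP in the gas phase of the boat path lies 4.4 kcal/mol above that of the chair path. In the calculation, the chair path is favoured over the boat path, of the paths computed.

What separates the two saddle points? For the question of how far the bonds have come, by bond order is meant the Wiberg bond order in the IAO basis, at B3LYP-D3(BJ)/def2-SVP. On overall progress, the mean share of their change in bond order that the two forming and breaking bonds have made at the chair transition state, 42%, and that at the boat transition state, 43%, are about the same, and the transition state is central in both paths. Within each ring the two bonds can be set against each other: O1-C8 is further along than C3-C9 at the boat transition state, and at the chair transition state, C3-C9 is less advanced than O1-C8. For the evenness of all the bond changes, the synchronicity at the chair transition state, 0.65, is larger than that at the boat transition state, 0.56. On the product side, the reaction energy in electronic energy between the separate, relaxed molecules of the two sides at ωB97M-V/def2-TZVP//B3LYP-D3(BJ)/def2-SVP in the gas phase on the chair path, -16.7 kcal/mol, and that on the boat path, -17.2 kcal/mol, are about the same. The small gap between them can only come from the conformers computed.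

Does the length of the forming bond go along with the barrier here?

In this pair the lower barrier in electronic energy above the reactant at its lowest located minimum at ωB97M-V/def2-TZVP//B3LYP-D3(BJ)/def2-SVP in the gas phase goes with the shorter C3-C9 distance at the transition state.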